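The question is how the step `[O-]/C=[CH:1]/[NH+:7]=[CH2:6].[CH4:4]>>O=C[CH2:1][NH:7][CH2:6][CH3:4]` runs, what its transition state looks like and how high its barrier stands.

C1 is double-bonded to a carbon that bears the negatively charged oxygen, and it is joined to N7, which bears the positive charge and is double-bonded to the methylene end C6. Partner A is `[CH2:6]=[NH+:7]/[CH:1]=C/[O-]`, which bears C1, C6 and N7, and partner B is `[CH4:4]`, which bears C4 and H4. C4 carries nothing but hydrogens, and H4 is one of them. The drawn structures require that C6-C4 forms, C1-H4 forms, C4-H4 breaks, C6-N7 and the double bond from C1 to the oxygen-bearing carbon each drop to a single bond, and the carbon-oxygen bond rises to a double bond. In the product, C1 carries the aldehyde group and N7 is a neutral amine nitrogen.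

The forecaster reasoned that the difficulty would lie entirely in partner B. It judged the carbon-hydrogen bond there strong and nonpolar and unactivated. It expected the step to run downhill, and it reasoned that this would help the barrier without making it low. The forecaster reasoned that the oxygen would feed C1 and make it strongly nucleophilic. It expected C1 to engage H4 early. It expected C6-C4 to form later, since the methyl fragment should become nucleophilic only as its hydrogen departs. The forecaster guessed that C1-H4 would be further along than C6-C4 at the transition state. It guessed that C6-C4 would still be long there.

How long are these bonds at the saddle point? The optimised structure has 2.32 Å for C6-C4 and 1.40 Å for C1-H4 and 1.44 Å for C4-H4 at the transition state. The two ends of the path give the scale, with C4-H4 measuring 1.10 Å at the reactant end of the path, C1-H4 measuring 1.11 Å at the product end of the path and C6-C4 measuring 1.53 Å. For the carbon-carbon distance, the blind forecast of 2.25 Å for C6-C4 at the transition state came out 0.07 Å too short, which counts as a hit. The forecast of 1.45 Å for C1-H4 came out 0.05 Å too long, which counts as a hit.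

How far has each bond come? Bond orders are Wiberg bond orders in the IAO basis and charges are IAO charges, at B3LYP-D3(BJ)/def2-SVP. In the calculation, C6-C4 stands at 39% of its change in bond order at the transition state, and C1-H4 stands at 51% of its change in bond order. C4-H4 stands at 53% of its change in bond order. At the transition state, C4-H4 and C1-H4 are about equally far along. On the standing of the two new bonds, the blind forecast that C1-H4 would be further along than C6-C4 at the transition state has the numbers leaning in its favour: they put C1-H4 ahead, though not by enough on every measure for a firm call. Where on the path does this saddle point lie? The three forming and breaking bonds have made 48% of their change in bond order on average at the transition state, and the transition state is central. The path has a single stage.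

What remains is the cost. The level is ωB97M-V/def2-TZVP//B3LYP-D3(BJ)/def2-SVP in the gas phase and the energies are given in electronic energy, unless something else is named; a barrier is counted from the separated molecules. Split into its parts, the 32.4 kcal/mol of electronic energy to distort partner A, the 39.0 kcal/mol of electronic energy to distort partner B and the electronic interaction energy of -25.0 kcal/mol between them add up to the barrier of 46.4 kcal/mol in electronic energy above the separated molecules at B3LYP-D3(BJ)/def2-SVP in the gas phase. The best estimate here is a barrier of 45.6 kcal/mol in electronic energy above the separated molecules at ωB97M-V/def2-TZVP//B3LYP-D3(BJ)/def2-SVP in the gas phase. The blind forecast of 38.0 kcal/mol for the barrier in electronic energy above the separated molecules at ωB97M-V/def2-TZVP//B3LYP-D3(BJ)/def2-SVP in the gas phase came out 7.6 kcal/mol too low.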